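What sits at the reacting atoms in `[BH3-:1][NH3+:3].C1C[C:8](=[O:5])C1>>[BH2:1][NH2:3].C1C[CH:8]([OH:5])C1`? One molecule on the left, `[BH3-:1][NH3+:3]`, is ammonia borane. Its boron atom B1 carries three hydrogens, H1 among them, and is joined to the nitrogen atom N3, which also carries three hydrogens, H3 among them. As drawn, B1 bears a formal negative charge and N3 a formal positive charge. The other molecule, `[O:5]=[C:8]1CCC1`, is cyclobutanone. Its carbonyl carbon C8 stands in a four-membered ring, with a methylene carbon on each side, and those two methylene carbons are linked through a third. O5 is doubly bonded to C8, and neither atom carries a hydrogen.

As drawn, from left to right, this step is a transfer of two hydrogens from an amine borane to a carbonyl group.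

Which hydrogen goes to which atom? H1 leaves boron for carbon, and H3 leaves nitrogen for oxygen. Two bonds break in this step: B1-H1 breaks, and H3-N3 breaks. Two bonds form in the same step: H1-C8 forms, and H3-O5 forms. C8-O5 drops to a single bond. The bond between B1 and N3 is drawn single on both sides of the arrow.

What is new in the products? In `[OH:5][CH:8]1CCC1`, which is cyclobutanol, C8 now bears a hydrogen and a hydroxyl group, whose hydrogen is H3, and the four-membered ring stands as it did. In `[BH2:1][NH2:3]`, B1 and N3 each bear two hydrogens, and neither atom has a formal charge.

Electronic energies in the gas phase, barriers from the complex of the two partners; both levels on geometries from B3LYP-D3(BJ)/def2-SVP. Counted from the separated molecules this step's barrier at B3LYP-D3(BJ)/def2-SVP is 1.6 kcal/mol: the two first bind to a complex 13.0 kcal/mol below them, and it is from that complex that the climb to the saddle point starts; so the barriers here count from it. Keep basis-set superposition in mind: with a double-zeta basis, partners that sit close use each other's basis functions, so the complex and the saddle point both come out a few kcal/mol too low relative to the separated molecules.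

+2.6 kcal/mol: by so much this step's barrier moves from B3LYP-D3(BJ)/def2-SVP, 14.6 kcal/mol, to ωB97M-V/def2-TZVP, 17.2 kcal/mol. Over 155 steps of the class, computed alike, that change has a median of +3.4 kcal/mol; its middle eight tenths run from +2.4 kcal/mol to +4.3 kcal/mol: this step lies inside that span. What to allow for on a next step of this class computed alike: 1.0 kcal/mol around the barrier at B3LYP-D3(BJ)/def2-SVP with the class's median added, as in eight of ten or more of these steps. On this step itself 14.6 kcal/mol with the median added gives 18.0 kcal/mol, 0.8 kcal/mol from the 17.2 kcal/mol at ωB97M-V/def2-TZVP: within that allowance; with nothing added the two barriers lie 2.6 kcal/mol apart; this step is one of the 155 steps counted.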